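How high is the barrier here? Turn to the drawing and find out what moves.

`C1C[C@@H](C[C@H]2C(=O)N([C@@H]2C(O)=O)C([N:6]2[CH2:8][CH2:5][N:4]([C:2](NCCCCc3ccccc3)=[O:7])[CH2:1][CH2:3]2)=O)CN(/C(=N/[H])N)C1`

You want the ring that runs C3-C1-N4-C5-C8-N6. N4 carries the carbonyl carbon C2 with its oxygen O7, and C2 leads through a further nitrogen to the phenylbutyl chain. N6 carries a carbonyl that joins the nitrogen of the lactam. C1, C3, C5 and C8 are plain methylenes, and the long side chains sit well away from the ring. No bond forms or breaks: this is a piperazine ring passing out of its chair. Every number you meet below has a single origin. Both energies and geometries were taken from the neural network potential OrbMol v2. Before those numbers came a blind forecast, made from the drawing and the motion alone.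

The forecaster began at the nitrogens. It judged N4 and N6 both acylated and near planar, N4 as part of a urea and N6 with its lone pair drawn strongly toward a carbonyl attached to the strained lactam nitrogen, and it concluded that this left no axial or equatorial preference at nitrogen. It noted that C1, C3, C5 and C8 were plain methylenes, with nothing bulky to swing into a flagpole position. The main cost, it reasoned, lay in eclipsing about C1-C3 and C5-C8 as the ring passed a half-chair-like stage, along with twisting about the partial double bonds at N4 and N6 while their carbonyls stayed conjugated. It added a little for strain between the carbonyl groups and the neighbouring methylenes, and allowed that slight pyramidalization at both nitrogens might relieve some of it. The long side chains it set aside as remote noise. It settled on a barrier a little above that of cyclohexane.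

Now the calculation. Where does the ring go? The two minima are a chair and a twist-boat. How far does it pucker? In the chair the ring's puckering amplitude is 0.55 Å, at the saddle point 0.59 Å, in the twist-boat 0.76 Å. What happens at the nitrogens? The angle sum at N6 is about 345° in the chair, 345° at the saddle point and about 350° in the twist-boat. The tilt about N4-C2, counted from flat, measures about 5° at the saddle. The potential approximates ωB97M-V in def2-TZVPD. Now you can read the energies. The scale is gas-phase electronic energy, from the starting form, where nothing else is named. The ring meets a 2.6 kcal/mol barrier in electronic energy. The barrier comes from one initial conformer. With heat and entropy counted, you get a barrier of 3.3 kcal/mol in free energy at 298 K, Grimme's treatment of low modes. Where does the end of the motion lie? The end minus the start comes to -0.1 kcal/mol in electronic energy, and the two count as level. In free energy at 298 K the end lies at 0.4 kcal/mol against the start. How much of the motion do these numbers cover? This is the first leg of a ring inversion; the way on to the other chair was not computed. And the forecast? On the barrier in electronic energy the forecaster said 11.5 kcal/mol, which is 8.9 kcal/mol too high.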